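Two bonds have to be made in the step `C/[CH:2]=[CH:1]\[CH:9]=[CH2:8].COC(OC)[CH:4]=[O:7]>>COC(OC)[C@H:4]1[C@@H:2](C)[CH:1]=[CH:9][CH2:8][O:7]1`: C2-C4 and C8-O7. No bond breaks outright. In the diene `[CH2:8]=[CH:9]/[CH:1]=[CH:2]\C`, C2 carries the methyl group and C8 is the methylene end; in the aldehyde `COC([CH:4]=[O:7])OC`, C4 carries the dimethoxymethyl group and O7 is the carbonyl oxygen. C2-C1 drops to a single bond, C9-C8 drops to a single bond and C4-O7 drops to a single bond, while C1-C9 rises to a double bond. The product `COC(OC)[C@@H:4]1[O:7][CH2:8][CH:9]=[CH:1][C@@H:2]1C` holds a ring of six atoms: C4, C2, C1, C9, C8 and O7.

The step drawn here, read from left to right, is a hetero-Diels-Alder reaction of a diene with a heterodienophile.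

The saddle point of this step and the minima on both sides were optimised at B3LYP-D3(BJ)/def2-SVP. At the saddle point the reacting atoms form a ring of six atoms, and the shape is exo. Every other level here is a single point on those geometries. How high is the barrier at the level of the optimisation? What does each of the other levels do to that number, and what becomes of the reaction energy? Here the level is B3LYP-D3(BJ)/def2-SVP in the gas phase, energies are told in electronic energy and a barrier is measured from the separated molecules, save where something else is named.

For the single point that keeps the basis set of the optimisation, set against B3LYP-D3(BJ)/def2-SVP, B3LYP/def2-SVP//B3LYP-D3(BJ)/def2-SVP raises the barrier, counted from the separated molecules, by 9.4 kcal/mol; both barriers are in electronic energy in the gas phase. With another basis set, set against B3LYP-D3(BJ)/def2-SVP, B3LYP/6-31G(d)//B3LYP-D3(BJ)/def2-SVP raises the barrier, counted from the separated molecules, by 8.4 kcal/mol (this shift includes the effect of dropping the dispersion correction); both barriers are in electronic energy in the gas phase. For a different functional on the basis set of the optimisation, set against B3LYP-D3(BJ)/def2-SVP, PBE0-D3(BJ)/def2-SVP//B3LYP-D3(BJ)/def2-SVP lowers the barrier, counted from the separated molecules, by 1.9 kcal/mol; both barriers are in electronic energy in the gas phase.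

With the shifts in place, the barriers themselves remain. The optimised saddle point carries a barrier of 23.1 kcal/mol above the separated molecules, in electronic energy at B3LYP-D3(BJ)/def2-SVP in the gas phase. The first single point on that structure yields a barrier of 32.5 kcal/mol above the separated molecules, in electronic energy at B3LYP/def2-SVP//B3LYP-D3(BJ)/def2-SVP in the gas phase. The second single point yields a barrier of 31.5 kcal/mol above the separated molecules, in electronic energy at B3LYP/6-31G(d)//B3LYP-D3(BJ)/def2-SVP in the gas phase. The third single point yields a barrier of 21.2 kcal/mol above the separated molecules, in electronic energy at PBE0-D3(BJ)/def2-SVP//B3LYP-D3(BJ)/def2-SVP in the gas phase.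

Now the reaction energies, taken in the same order of levels. The optimised minima give a -29.7 kcal/mol reaction energy between the separate, relaxed molecules of the two sides, in electronic energy at B3LYP-D3(BJ)/def2-SVP in the gas phase. The first single point on those structures yields a -22.1 kcal/mol reaction energy between the separate, relaxed molecules of the two sides, in electronic energy at B3LYP/def2-SVP//B3LYP-D3(BJ)/def2-SVP in the gas phase. Next comes a -21.4 kcal/mol reaction energy between the separate, relaxed molecules of the two sides, in electronic energy at B3LYP/6-31G(d)//B3LYP-D3(BJ)/def2-SVP in the gas phase. The remaining single point yields a -38.0 kcal/mol reaction energy between the separate, relaxed molecules of the two sides, in electronic energy at PBE0-D3(BJ)/def2-SVP//B3LYP-D3(BJ)/def2-SVP in the gas phase.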